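In `C[Si](C)(C)[C:9](/[CH:5]=[CH:6]\[CH:11]=[CH:10]/[CH3:7])=[CH:4]\F>>C[Si](C)(C)/[C:9](=[CH:5]/[CH:6]=[CH:11]\[CH:10]=[CH2:7])[CH2:4]F`, C4 bears a fluorine atom and one hydrogen, and its neighbour C9 bears a trimethylsilyl group. These two carbons are joined by a double bond and stand at one end of an open chain of seven carbons, which runs C4, C9, C5, C6, C11, C10, C7. Further double bonds join C5 to C6 and C11 to C10, and each of these four carbons carries one hydrogen. At the other end of the chain, C7 is a methyl carbon attached to C10, and H7 is one of its three hydrogens.

In the reaction H7 passes from one end of the chain to the other: the H7-C7 bond breaks and the H7-C4 bond forms in the same step. The double bonds shift along the chain with it. C9-C4 drops to a single bond, C6-C5 drops to a single bond and C10-C11 drops to a single bond; C5-C9 rises to a double bond, C11-C6 rises to a double bond and C7-C10 rises to a double bond. In the product C4 is a saturated carbon bearing fluorine, the former H7 and one further hydrogen, and C7 is a terminal methylene carbon.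

Of this reaction's class 47 reactions are computed by us and summarised on a card (the numbers of one class's reactions, counted together); each is, as drawn, a [1,7]-sigmatropic hydrogen shift; they all start from a hepta-1,3,5-triene with one group, at position 3, or a hepta-1,3,5-triene with two groups, at positions 1 and 2, or 2 and 7, and bear the hydrogen that shifts on carbon 7 of that chain; of each the card counts the path that forms the new double bonds in the (E) and (Z) forms. All energies here are electronic, at ωB97M-V/def2-TZVP//B3LYP-D3(BJ)/def2-SVP in the gas phase, and a barrier is measured from the minimum at the reactant end of the path. Half of the card's barriers lie under 23.9 kcal/mol, half over it; the middle eight tenths reach from 23.0 kcal/mol to 27.1 kcal/mol. As an estimate for a member left out, the median of the others has a mean absolute error of 1.3 kcal/mol; for 70% of the members it lies within two kcal/mol. The estimate for this reaction is 23.8 kcal/mol: the median of the members beside it. 27.1 kcal/mol is the barrier from this reaction's own calculation. The range of eight in ten of the card's barriers has this one at its upper edge, within 0.1 kcal/mol of that end. The estimate is 3.3 kcal/mol too low; this miss is larger than the card's mean error, 1.3 kcal/mol. At the saddle point, H7-C4: between 1.35 Å and 1.39 Å in eight of ten of the card's reactions, 1.37 Å by the card's estimate, 1.36 Å in the calculation; H7-C7: between 1.36 Å and 1.39 Å in eight of ten of the card's reactions, 1.37 Å by the card's estimate, 1.37 Å in the calculation.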